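`C1CC1[C:2]#[N+:7][O-:3].COB(OC)[C:8]#[CH:9]>>COB(OC)[c:8]1[o:3][n:7][c:2](C2CC2)[cH:9]1`

`C1CC1[C:2]#[N+:7][O-:3].C1CC1[C:8]#[CH:9]>>C1CC1[c:2]1[n:7][o:3][c:8](C2CC2)[cH:9]1`

The two reactions drawn here belong to one class: read from left to right, each is a 1,3-dipolar cycloaddition of a nitrile oxide to an alkyne.

The single change between the two drawings is the group on C8 of the alkyne: the dimethoxyboryl member has a boron atom there carrying two methoxy groups, and the cyclopropyl member has a three-membered carbon ring. Both members start from the same nitrile oxide, a chain of three atoms, C2, N7 and O3. It has a triple bond between C2 and N7, a positive charge on N7 and a negative charge on O3, and a cyclopropyl ring sits on C2. The alkyne in each member is terminal: C8 is triple-bonded to C9, and C9 carries a hydrogen. In both members two bonds form. C2-C9 joins the carbon end of the nitrile oxide to the alkyne carbon with the hydrogen, and O3-C8 joins the oxygen to the alkyne carbon with the group. As drawn, no bond breaks. The changed group sits directly on a reacting atom, C8, which takes the new bond to O3. Each product is an isoxazole, a five-membered ring of C2, N7, O3, C8 and C9. The dimethoxyboryl member's product has boron on C8, and the cyclopropyl member's product has cyclopropyl rings on C2 and C8.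

No lower barrier is named where the two lie within 1.0 kcal/mol; both members' barriers are counted from the separated molecules; one set of geometries, from the gas phase, serves both media; every barrier below is an electronic energy at B3LYP-D3(BJ)/def2-SVP.

In the gas phase the barrier is 5.4 kcal/mol for the dimethoxyboryl member and 10.1 kcal/mol for the cyclopropyl member; the gap is 4.7 kcal/mol, and the lower barrier is the dimethoxyboryl member's.

The dimethoxyboryl member's barrier stands at 7.1 kcal/mol and the cyclopropyl member's at 11.9 kcal/mol in a conductor-like polarizable continuum model of acetonitrile; between the two lies a gap of 4.8 kcal/mol, the dimethoxyboryl member being the lower.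

The barriers move by +1.7 kcal/mol for the dimethoxyboryl member and by +1.8 kcal/mol for the cyclopropyl member between the gas phase and the conductor-like model of acetonitrile; taken as the cyclopropyl member's barrier less the dimethoxyboryl member's, the gap is +4.7 kcal/mol in the gas phase and +4.8 kcal/mol in the conductor-like model of acetonitrile, a move of 0.1 kcal/mol.

Among 342 counted pairs that 234 reactions of the class form, the median size of a barrier's move is 2.0 kcal/mol, that of a gap's move 0.3 kcal/mol; 0.9 kcal/mol or less is the move of eight gaps in ten; 180 of the pairs have a gap that is called in the gas phase: in the conductor-like model of acetonitrile the order is kept in 152 of these, turned round in none and too close to call in 28; the class's count takes in this pair too.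

Where a further pair of the class comes in, carry the gap over from the gas phase to the conductor-like model of acetonitrile unchanged and allow 0.9 kcal/mol, which covers eight cases of ten; against a gap's 0.3 kcal/mol, a barrier's own median move is 2.0 kcal/mol: twice as much or more; what is counted is what the change of medium does to a pair's gap, not the error of the continuum model.

For this pair the gap's move is 0.1 kcal/mol: within the 0.9 kcal/mol that covers eight cases of ten; the pair's order holds: the dimethoxyboryl member has the lower barrier in the gas phase and in the conductor-like model of acetonitrile.

How often such an estimate holds was counted on some computed cases of the class; for further cases it may hold less often.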